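What does it cost this cation to close its ring? The step as drawn is `C/[C:9](C(=[OH+])[CH:6]=[CH2:4])=[CH:5]\Cl>>C[C:9]1=C(O)[CH+:6][CH2:4][C@@H:5]1Cl`.

The step drawn here, read from left to right, is a Nazarov cyclisation.

Start on the left. A central carbon carries the protonated oxygen and has two arms. One arm is a vinyl group: C6 is joined by a double bond to the methylene end, C4. The other arm begins at C9, which carries a methyl group and is joined by a double bond to C5, and C5 carries the chlorine. On the right, the positive charge has moved from oxygen to C6, and the oxygen has become a hydroxyl group. The product holds a five-membered ring. Only one new bond is drawn: C4-C5 forms. C4-C6 drops to a single bond, and so does C9-C5. The central carbon and C9 now share a double bond, while the methyl group and the chlorine keep their places.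

By bond order is meant the Wiberg bond order in the IAO basis, by charge the IAO charge, at B3LYP-D3(BJ)/def2-SVP. How far has C4-C5 come at the saddle point, and what has happened to the two bonds that start out double? The optimised saddle point has C4-C5 at 2.09 Å at the transition state and a C4-C5 bond order of 0.43, and the finished bond has C4-C5 at 1.54 Å at the product end of the path. C4-C5 stands at 42% of its change in bond order at the transition state. The two old double bonds stand at a C4-C6 bond order of 1.42 and a C9-C5 bond order of 1.32. This is a central transition state, and along the path the bonds change in one stage.

Does either end of the new bond change its charge on the way there? C4 carries -0.16 e on C4 at the reactant end of the path, then -0.18 e on C4 at the transition state. C5 carries -0.07 e on C5 at the reactant end of the path, then -0.09 e on C5 at the transition state.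

Now for the price of the ring closure. The level is ωB97M-V/def2-TZVP//B3LYP-D3(BJ)/def2-SVP in the gas phase and the energies are given in free energy (low modes after Grimme, 1 M), unless something else is named; a barrier is counted from the reactant at its lowest located minimum. The calculation gives a barrier in free energy (low modes after Grimme, 1 M) above the reactant at its lowest located minimum at ωB97M-V/def2-TZVP//B3LYP-D3(BJ)/def2-SVP in the gas phase that comes to 17.0 kcal/mol. What does a surrounding medium do to that climb? Going from the gas phase to the SMD (solvation model based on density) continuum model of acetonitrile at B3LYP-D3(BJ)/def2-SVP, in electronic energy, lowers the barrier, counted from the reactant at its lowest located minimum, by 3.1 kcal/mol. For the other medium, going from the gas phase to the SMD (solvation model based on density) continuum model of toluene at B3LYP-D3(BJ)/def2-SVP, in electronic energy, lowers the barrier, counted from the reactant at its lowest located minimum, by 2.0 kcal/mol.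

Where does the step end? The closed ring comes with a reaction energy in free energy (low modes after Grimme, 1 M) between the separate, relaxed molecules of the two sides at ωB97M-V/def2-TZVP//B3LYP-D3(BJ)/def2-SVP in the gas phase that comes to -4.2 kcal/mol.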